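What can be read off the drawings before any energy is asked for? The nitrone `C/[N+:8]([O-:2])=[CH:6]/c1ccc(Cl)cc1` carries a methyl group on N8, a formal negative charge on O2 and a formal positive charge on N8. C6 bears one hydrogen and the para-chlorophenyl ring, with the chlorine at the remote end of that ring. The partner `C1[CH:9]=[CH:1]1` is a ring of three carbons. C9 and C1 share its double bond, and a single methylene carbon bridges them.

Which bonds must change? C6-C9 forms and O2-C1 forms, and the reacting atoms make a ring of five atoms at the transition state. The bonds are the same on both paths. The fork lies in the stereochemistry only: the endo path ends at `C[N:8]1[O:2][C@H:1]2C[C@H:9]2[C@@H:6]1c1ccc(Cl)cc1`, the exo path at `C[N:8]1[O:2][C@H:1]2C[C@H:9]2[C@H:6]1c1ccc(Cl)cc1`, and the two products differ in the configuration drawn at C6.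

What would one expect from the structures alone? The forecaster reasoned that the methylene hydrogens of the small ring could make attractive contacts with the dipole and the aryl ring in the endo shape. It reasoned that the exo shape would lack such contacts. The forecaster argued that the bending of the alkene carbons should come more readily in the endo shape. It thought that the price of bringing the methylene carbon near the aryl group would be small, and that the chlorine would change nothing. The forecaster expected that the endo path would have the lower barrier.

An energy needs its convention before it means anything: unless something else is named, an energy here is an electronic energy at ωB97M-V/def2-TZVP on geometries from B3LYP-D3(BJ)/def2-SVP in the gas phase, and a barrier is counted from the separated molecules. On the two barriers, the blind forecast that the endo path would have the lower barrier does not hold: the barrier in electronic energy above the separated molecules at ωB97M-V/def2-TZVP//B3LYP-D3(BJ)/def2-SVP in the gas phase on the endo path, 9.5 kcal/mol, and that on the exo path, 8.9 kcal/mol, are about the same.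

How wide is the gap between them? By the computed values, the barrier in electronic energy above the separated molecules at ωB97M-V/def2-TZVP//B3LYP-D3(BJ)/def2-SVP in the gas phase of the exo path and that of the endo path lie 0.6 kcal/mol apart, which counts as about the same. Does the cheaper level used for the geometries separate the paths? There, the barrier in electronic energy above the separated molecules at B3LYP-D3(BJ)/def2-SVP in the gas phase on the endo path, 5.3 kcal/mol, and that on the exo path, 4.3 kcal/mol, are about the same.

What does each product side look like in energy? The calculation finds that the reaction energy in electronic energy between the separate, relaxed molecules of the two sides at ωB97M-V/def2-TZVP//B3LYP-D3(BJ)/def2-SVP in the gas phase on the endo path, -54.4 kcal/mol, and that on the exo path, -55.3 kcal/mol, are about the same.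

Next comes the question of how far the bonds have come at each saddle point, and that needs a definition as well: the bond orders are of Wiberg's kind, in the IAO basis and the charges are IAO charges, at B3LYP-D3(BJ)/def2-SVP. On where the saddle points lie along the way, the transition state is early in both paths. Which of the two new bonds has made the greater part of its change? In the optimised structure, O2-C1 and C6-C9 are about equally far along at the endo transition state. The other shape has to be asked separately, and at the exo transition state, O2-C1 and C6-C9 are about equally far along.

Is there anything in bond orders or charges that tells the two saddle points apart? Set side by side, the two paths are about the same in the share of its change in bond order that C6-C9 has made, the share of its change in bond order that O2-C1 has made, the charge on C6, the charge on O2, the charge on C9 and the charge on C1, all at the transition state.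

What remains is the ranking itself, and here the exo path and the endo path lie too close to name a winner.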